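`CCOC(=O)C[c:5]1[n:8][n:3][n:4](C)[n:9]1`

Let us start with the ring on the board, a five-membered ring of one carbon and four nitrogens. C5 carries a methylene group that links it to the ethyl ester group, and N4 carries a methyl group. The atoms N3, N8 and N9 carry no substituent. C5 stands between N8 and N9, and N4 stands between N3 and N9.

We write the step out in full: `CCOC(=O)C[c:5]1[n:8][n:3][n:4](C)[n:9]1>>CCOC(=O)C[C:5]#[N+:9][N-:4]C.[N:8]#[N:3]`.

The step drawn here, read from left to right, is a loss of dinitrogen from a 2,5-disubstituted tetrazole to a nitrile imine.

Reading the two sides, we see that C5-N8 and N4-N3 break. N3 and N8 leave as dinitrogen, while C5, N9 and N4 stay joined as the nitrile imine. On the right, C5-N9 is drawn as a triple bond, and so is N3-N8. N9 carries a formal plus charge there and N4 a formal minus charge.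

What could one foresee from these structures alone? The forecaster reasoned that the ring would have to give up its stabilisation and that two bonds would have to stretch before the triple bonds of the products paid back the cost. The forecaster judged that the methylene linker and the methyl group would do little electronically. The forecaster inferred a figure for the barrier from these two thoughts. The forecaster argued that a single bond between two nitrogens should lengthen more easily than the carbon-nitrogen bond C5-N8. It expected N4-N3 to lead and C5-N8 to follow. The forecaster pictured one concerted event with no intermediate. The forecaster reasoned that the stabilising dinitrogen would ease the overall energy change, so the transition state should sit near the middle of the path.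

Now we walk the path from the reactant end. What follows is electronic energy at B3LYP-D3(BJ)/def2-SVP in the gas phase wherever nothing else is named, with each barrier counted from the minimum at the reactant end of the path. By bond order is meant the Wiberg bond order in the IAO basis, by charge the IAO charge.

The bonds to watch are C5-N8 and N4-N3. 49% into the stretch of the path in which the bonds change, the electronic energy at B3LYP-D3(BJ)/def2-SVP in the gas phase stands at 42.6 kcal/mol above the minimum at the reactant end of the path; C5-N8 is 1.64 Å long (bond order 0.75), N4-N3 is 2.10 Å long (0.43).

Where does the transition state lie? The transition state comes at 58% of the stretch of the path in which the bonds change. The blind forecast that the transition state would be central does not hold: judged by how far the bond changes have come, the transition state is late.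

The height of this saddle point comes next. The calculation finds a 44.5 kcal/mol barrier in electronic energy above the minimum at the reactant end of the path at B3LYP-D3(BJ)/def2-SVP in the gas phase. Beside it stands a 51.8 kcal/mol barrier in electronic energy above the minimum at the reactant end of the path at ωB97M-V/def2-TZVP//B3LYP-D3(BJ)/def2-SVP in the gas phase. On the height, the blind forecast of 38.0 kcal/mol for the barrier in electronic energy above the minimum at the reactant end of the path at B3LYP-D3(BJ)/def2-SVP in the gas phase was 6.5 kcal/mol too low.

What of the sequence of C5-N8 and N4-N3? The blind forecast that N4-N3 would change before C5-N8 along the path has the numbers leaning in its favour: they put N4-N3 ahead, though not by enough on every measure for a firm call. The forecast that the path would run in one stage holds: the path has a single stage.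

We go on past the saddle point and look again at N4-N3 and C5-N8. 76% into the stretch of the path in which the bonds change, the electronic energy at B3LYP-D3(BJ)/def2-SVP in the gas phase stands at 39.7 kcal/mol above the minimum at the reactant end of the path; C5-N8 is 2.11 Å long (bond order 0.21), N4-N3 is 2.32 Å long (0.16). At 76% of that stretch the path is not yet at its end: the energy there lies 16.2 kcal/mol above the minimum at the product end of the path. For the step as a whole the calculation arrives at a reaction energy in electronic energy between the minima at the two ends of the path at B3LYP-D3(BJ)/def2-SVP in the gas phase that comes to 23.5 kcal/mol.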